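`FC(F)[C:7]1=[CH:6][C:5](=[O:3])[C:8](=[O:10])[O:4]1>>FC(F)[C:7]([CH:6]=[C:5]=[O:3])=[O:4].[C-:8]#[O+:10]` and `CCOC(=O)[C:7]1=[CH:6][C:5](=O)[C:8](=[O:10])[O:4]1>>CCOC(=O)[C:7]([CH:6]=[C:5]=O)=[O:4].[C-:8]#[O+:10]`. One class holds both reactions shown: taken from left to right as drawn, either one is a loss of carbon monoxide from a furan-2,3-dione to an alpha-oxoketene.

The single change between the two structures is the group on C7: a difluoromethyl group in the difluoromethyl member, an ethoxycarbonyl group in the ethoxycarbonyl member. On the left-hand side of each reaction stands one molecule with a five-membered ring. The ring runs from O4 through C7, C6, C5 and C8 back to O4, with a double bond between C6 and C7, a carbonyl oxygen on C5 and O10 as the carbonyl oxygen on C8. On the right-hand side stand two molecules: the open-chain alpha-oxoketene, and carbon monoxide, made up of C8 and O10. The bond changes are the same for both members. O4-C8 breaks and C8-C5 breaks, and the ring is gone. C6-C7 drops to a single bond. O4-C7 rises to a double bond, the ketone of the right-hand side. C5-C6 rises to a double bond of the ketene. C8-O10 rises to the triple bond of carbon monoxide. The changed group sits on C7, an atom whose bonds change. On the left-hand side, C7 is bonded to O4, one end of the breaking O4-C8 bond, and C5 lies beyond C6. On the right-hand side, the group stands on the ketone carbon C7, next to C6.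

For both members the reaction energy is taken between the separate, relaxed molecules of the two sides, right-hand side less left-hand side; lower means more negative or less positive, and a lower member is named only where the two differ by more than 1.0 kcal/mol; neither the level nor the medium changes: each number is a reaction energy at B3LYP-D3(BJ)/def2-SVP in the gas phase; structures are not part of the comparison: reactants and products are those of B3LYP-D3(BJ)/def2-SVP, and so are the harmonic frequencies; a molecule's zero-point-corrected energy takes in, beside the electronic energy, the energy that its harmonic vibrations keep at absolute zero. The difluoromethyl member's reaction energy in electronic energy amounts to 16.5 kcal/mol, the ethoxycarbonyl member's to 15.4 kcal/mol; the difference comes to 1.1 kcal/mol, and the lower value belongs to the ethoxycarbonyl member. Taken in the zero-point-corrected energy, the reaction energy is 12.1 kcal/mol in the difluoromethyl member's case and 11.2 kcal/mol in the ethoxycarbonyl member's: too close to call, the difference being 0.9 kcal/mol. Subtracting the difluoromethyl member's reaction energy from the ethoxycarbonyl member's gives the energy of a formal exchange: the ethoxycarbonyl member's reaction forwards, the difluoromethyl member's backwards. As the kind of energy changes, the difluoromethyl member's reaction energy shifts by -4.4 kcal/mol, the ethoxycarbonyl member's by -4.2 kcal/mol; the difference was -1.1 kcal/mol and becomes -0.9 kcal/mol: a change of 0.2 kcal/mol. Within the class (387 counted pairs from 281 reactions), by size, reaction energies shift by 4.3 kcal/mol in the median and differences change by 0.1 kcal/mol; eight in ten differences change by no more than 0.2 kcal/mol; a lower member is named in electronic energy in 227 pairs; in the zero-point-corrected energy that member stays lower in 222, gives way in none, and the call is too close in 5; the pairs counted for the class include this pair. Given a further pair from this class, take the difference in the zero-point-corrected energy to be its value in electronic energy: within 0.2 kcal/mol of that value eight times out of ten; the ranking is kept in 222 of 227 ranked pairs; a difference changes by 0.1 kcal/mol in the median, a reaction energy on its own shifts by 4.3 kcal/mol: at least twice as much; what is measured is the change of the kind of energy, not the error of the harmonic treatment. This pair: a change of 0.2 kcal/mol in the difference, within the 0.2 kcal/mol that covers eight pairs in ten; and a ranking is possible in electronic energy (the ethoxycarbonyl member lower) but not in the zero-point-corrected energy.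

How often such an estimate holds was counted on some computed cases of the class; for further cases it may hold less often.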